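`C[C:3](=[O:10])[NH:7][C:11](C)(C)C` is the starting structure of the first reaction, and `Cc1no[cH:1][n:2]1` is that of the second reaction. The first of these is an amide on an open chain, with no ring anywhere in the drawing. The amide carbon C3 carries a methyl group, a double bond to the oxygen O10 and a single bond to the nitrogen N7. N7 bears a hydrogen and the carbon C11, and C11 is the carbon of a tert-butyl group, carrying three methyl groups. The second structure is a ring of five atoms: two carbons, two nitrogens and one oxygen. The ring is an oxadiazole. A methyl group stands on the ring carbon that lies between the two nitrogens. The other ring carbon, C1, lies between the ring oxygen and the nitrogen N2, and it bears the hydrogen H1. The ring oxygen is also bonded to the unlabelled ring nitrogen, which closes the ring back to the carbon with the methyl group.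

In the amide the tert-butyl group changes places. C11-N7 breaks and C11-O10 forms. The bonds around C3 change too: N7-C3 rises to a double bond and C3-O10 drops to a single bond. The reacting atoms C3, N7, C11 and O10 form a ring of four atoms at the transition state. The product is the imidate `[H]/[N:7]=[C:3](\C)[O:10][C:11](C)(C)C`. In it C3 keeps its methyl group, N7 keeps its hydrogen and is doubly bonded to C3, and O10 links C3 to C11. The tert-butyl group now hangs on oxygen, where the amide had it on nitrogen. Neither the amide nor the imidate carries a formal charge.

In the ring the moving atom is H1. C1-H1 breaks and N2-H1 forms, and the two atoms that exchange H1 are bonded directly to each other. The product is `Cc1n[o+][c-:1][nH:2]1`. All five ring atoms stay in place, and the methyl group stays on its carbon. What is new at the end is a hydrogen on N2, a formal minus charge on C1, which bears no hydrogen any longer, and a formal plus charge on the ring oxygen. The starting ring carries no formal charges at all.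

The two drawings share a pattern of change: a unit leaves one atom and arrives on another inside the same structure, and each product holds exactly the atoms of its starting structure. They part on what moves and between which atoms. In the first reaction a whole carbon group with its methyl groups travels between a nitrogen and an oxygen that share a carbon neighbour. In the second reaction a lone hydrogen travels between a carbon and a nitrogen that are neighbours themselves. Four bonds change in the drawing of the first reaction and two in that of the second. The first reaction begins and ends on an open chain, and the second begins and ends on a ring.

For the atoms at the ends of the changing bonds, one or more of the bonds that form or break in the second reaction end at a hydrogen atom, in the first reaction none does; both start from one molecule and end as one; the two are paired because their electronic barriers lie within 5.0 kcal/mol, their heavy atoms within three, they share no molecule and are not of one class. Across the amide and the imidate the hydrogens sit on the methyl groups and on N7, at the start and at the end alike. In the ring they sit on the methyl group and on C1 at the start, and on the methyl group and N2 at the end.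

The level is ωB97M-V/def2-TZVP on geometries from B3LYP-D3(BJ)/def2-SVP in the gas phase throughout; each barrier is counted from the minimum at the reactant end of the path. Temperature 298.15 K; zero-point and thermal terms from a frequency calculation at B3LYP-D3(BJ)/def2-SVP. The barrier of the first reaction, kind by kind, in kcal/mol: 71.6 (electronic energy), 69.2 (with zero-point energy), 69.1 (enthalpy), 69.3 (free energy, harmonic, 1 atm), 69.2 (free energy, low modes after Grimme, 1 M). For the second reaction, in kcal/mol: 75.7 in electronic energy, 71.4 with zero-point energy, 71.5 as an enthalpy, 71.3 as a free energy (harmonic, 1 atm), 71.3 as a free energy (low modes after Grimme, 1 M). A move of the standard state from 1 atm to 1 M changes neither free-energy barrier: one species goes in and one saddle point comes out in each reaction. What is left of the last step once the standard state is set aside, about 0.0 in the first reaction and about 0.0 kcal/mol in the second, is the low modes' treatment after Grimme.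

The second reaction's barrier is the higher in both: by 4.1 kcal/mol in electronic energy and by 2.1 kcal/mol in free energy (low modes after Grimme, 1 M), a gap narrower by 2.0 kcal/mol. Zero-point energy gives +1.9, the step to enthalpy -0.2, the step to free energy +0.4 and the last step -0.1 kcal/mol to the first reaction's barrier less the second's; a plus raises the first reaction's barrier against the second's. Of the four steps zero-point energy moves the gap most; that step leads in 74 of every 100 pairs of this kind (a hydrogen at the changing bonds in one reaction alone; both from one molecule to one) chosen as this one is, computed alike, in which one step leads at all. Adding zero-point energy moves the second reaction's barrier by -4.3 and the first reaction's by -2.4 kcal/mol: the second reaction's step is the lower.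

The bond C1-H1, which breaks in the second reaction, sits on the ring, at the carbon joined to the ring oxygen and to N2. Counted off the drawings, the first reaction has thirteen bonds to hydrogen at its start and the second four. The first reaction has thirteen modes above 2,500 cm-1 in the reactant and thirteen at the saddle point; the second has four and three; in both the first count equals the number of bonds to hydrogen atoms; the second reaction has one such mode fewer at its saddle point and one bond to hydrogen that breaks, C1-H1; the first reaction has none fewer and none that breaks. The first reaction's zero-point step has -0.3 from the modes above 2,500 cm-1 and -2.1 kcal/mol from all other modes together, the second's -4.7 and +0.4 kcal/mol: the part of the modes above 2,500 cm-1 is the lower in the second reaction. The zero-point step is the lower where a hydrogen is among the atoms whose bonds form or break, as in 79 of 100 pairs of this kind; here every pair of the kind is counted, whichever step leads, and only the two zero-point steps are compared. In the second reaction one stretch of a bond to hydrogen, a mode above 2,500 cm-1, is there in the reactant and not at the saddle point: that of the bond that breaks; its zero-point energy comes off the barrier; the modes above 2,500 cm-1 put 4.4 kcal/mol between the two zero-point steps, and all other modes together close 2.5 kcal/mol of that gap again.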